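`[Cu:5]<-1(<-[P:2](C)(C)C)(<-[CH2:1]=[CH:3]1Cn1c2c(nc1C)ccc([NH:7]c1c3c(cccc3)nc(n1)Cl)c2)[B:6]1OCC[O:4]1`

Look first at what stays the same on both sides of the step: the chloroquinazoline, the amine nitrogen that carries H7 and joins that ring system to the methylbenzimidazole, the methylene that ties the benzimidazole nitrogen to C3, and the boron ring with its oxygen O4. Now here is the step itself: `[Cu:5]<-1(<-[P:2](C)(C)C)(<-[CH2:1]=[CH:3]1Cn1c2c(nc1C)ccc([NH:7]c1c3c(cccc3)nc(n1)Cl)c2)[B:6]1OCC[O:4]1>>[Cu:5]([C@@H:3](Cn1c2cc([NH:7]c3nc(nc4ccccc43)Cl)ccc2nc1C)[CH2:1][B:6]1OCC[O:4]1)<-[P:2](C)(C)C`. What happens here is an insertion of an alkene into a copper-boron bond that leaves copper on the inner carbon. What sits on the metal? The ligands on Cu5 at the start include trimethylphosphine and a boryl group. Besides these, you find the alkene carbons C1 and C3 holding Cu5 side-on. Which atoms move? In the drawing C1-B6 forms while Cu5-B6 and Cu5-C1 break. C3 stays on Cu5 and, at the end, carries its hydrogen, the methylene towards the benzimidazole, and C1 with the boron ring.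

Now for what the drawing leaves open. Could copper and boron swap carbons? The drawing fixed the direction of addition, the calculation did not choose it, and the direction with Cu5 on C1 is not part of this account. What about the chlorine-bearing carbon and the rest of the far end? No other reactive group of the molecule was tested. Which spin state do you read? All three points were computed as singlets. The neural network potential OrbMol v2 provided both energies and geometries; OrbMol v2 imitates ωB97M-V/def2-TZVPD, and a small network trained at that level on similar steps corrected energies and geometries alike.

Now take the shape, beginning with the bond that boron leaves. Cu5-B6 moves from 2.04 Å at the start to 2.06 Å at the saddle. How does copper hold the terminal carbon? Cu5-C1 is 2.05 Å at the start, 1.99 Å at the saddle point and 2.84 Å at the end. And the inner alkene carbon? Cu5-C3 is 2.01 Å in the transition structure, against 2.11 Å at the start and 1.98 Å at the end. What becomes of the link between the alkene carbons? C3-C1 goes from 1.38 Å at the start to 1.49 Å at the saddle point and to 1.55 Å at the end. Does the phosphorus on copper stay still? At the start Cu5-P2 is 2.25 Å, at the transition state 2.17 Å, at the end 2.22 Å. Does the amine hydrogen keep its contact with the boron ring? At the saddle point the contact H7···O4 stands at 2.1 Å; it is 1.9 Å at the start and 5.6 Å at the end. And the new bond? No length is given for C1-B6 in the transition state, where the method is less sure. C1-B6 is 1.57 Å at the end.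

Last, you turn to the energies. The zero is the starting form, with gas-phase electronic energy. The step asks for a climb of 17.0 kcal/mol to the saddle point. One starting conformer stands behind the barrier. And the way down? The end lies 23.2 kcal/mol below the start.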